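Bonds to make and break in `C/[N:4]=[N+:9](\C)[N-:2]c1c(F)c(F)c(F)c(F)c1F.Cl[C:5]#[CH:7]>>C[N:4]1[N:9](C)[N:2](c2c(F)c(F)c(F)c(F)c2F)[C:5](Cl)=[CH:7]1`: N4-C7 and N2-C5 form, and nothing breaks outright.

Now the left side, atom by atom. The three nitrogens make a chain, N4, N9, N2. N4 carries a methyl group and a double bond to N9. N9 carries the second methyl group and the formal plus charge. N2 carries the formal minus charge and the pentafluorophenyl ring, a six-membered carbon ring with five fluorines, its sixth carbon bonded to N2. The partner is a carbon-carbon triple bond, with C5 bearing chlorine and C7 bearing hydrogen.

Next, the ends. N4 and N2 are the two ends of the chain, and C5 and C7 are the two ends of the triple bond, so joining end to end closes a ring on the right side of the arrow. That product ring has five members, in the order N4, N9, N2, C5, C7, with all three nitrogens in a row. The drawing fixes which end goes to which: N2, with the pentafluorophenyl ring, bonds to C5, the chlorine carbon, and N4, with its methyl group, bonds to C7, the hydrogen carbon. Chlorine and the pentafluorophenyl ring therefore stand on neighbouring ring atoms.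

Then the old bonds. N4-N9 drops to a single bond, and C7-C5 is triple on the left and double on the right. The product as drawn has no formal charges: each of the three nitrogens has three single bonds, and C7-C5 is the one double bond of the ring.

At the saddle point the reacting atoms form a ring of five atoms. How high is that saddle point?

Each number in a solvent rests on single points at the gas-phase geometries, in electronic energy at B3LYP-D3(BJ)/def2-SVP, and is set against the gas phase; the barrier is counted from the complex of the two partners; up to 0.5 kcal/mol counts as about the same. The calculation finds a barrier of 19.3 kcal/mol in the gas phase. The conductor-like model raises the barrier by 1.2 kcal/mol in acetonitrile and raises it by 0.7 kcal/mol in toluene. SMD raises the barrier by 0.7 kcal/mol in acetonitrile and leaves it unchanged to the tenth of a kcal/mol in toluene: the second counts as about the same as in the gas phase. Between the conductor-like model and SMD the barrier differs most for toluene: by 0.7 kcal/mol, SMD's being the lower. By charge is meant the IAO charge. The labelled atoms are the three chain nitrogens N4, N9 and N2 and the two alkyne carbons C5 and C7: N4-C7 and N2-C5 form, N4-N9 drops to a single bond, C7-C5 is triple on the left and double on the right, and N9-N2 is drawn single on both sides. Signs aside, the labelled atoms bear 0.25 e less charge at the transition state than at the reactant end of the path. Take 100 steps computed alike whose labelled atoms bear over 0.10 e less charge, signs aside, at the transition state: acetonitrile in the conductor-like model lowers the barrier in 31 of them, leaves it about the same in 35 and raises it in 34; this step is among the 34 with the higher barrier; in SMD acetonitrile raises this step's barrier.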